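What exactly changes in this amine oxide, and where does the step stand among others of its class?

Let us begin with the groups that sit on and next to the reacting atoms in the labelled reaction, `C[N+:1](C)([O-:8])[CH2:5]/[CH:6]=[CH:3]/C1OCCO1>>C[N:1](C)[O:8][C@@H:3](C1OCCO1)[CH:6]=[CH2:5]`. The step drawn here, read from left to right, is a [2,3]-Meisenheimer rearrangement of an allylic amine oxide.

On the left, N1 carries a formal positive charge and O8 a formal negative charge. N1 also bears two methyl groups and the methylene carbon C5. C5 is joined to C6, and C6 is double-bonded to C3, with the double bond drawn trans. C3 carries one hydrogen and a dioxolane ring, bonded through the ring carbon that lies between the two oxygens. That ring has five members: three carbons and two oxygens.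

On the right stands a neutral molecule with no formal charges. O8 now links N1 to C3, and C3-O8 is the new bond. C5-N1 is lost, which leaves N1 with its two methyl groups and O8. C3-C6 drops to a single bond, and C6-C5 rises to a double bond. C5 is now a terminal methylene. C3 has four different partners, namely hydrogen, O8, C6 and the ring, and it is drawn as a stereocentre with one defined configuration.

The energies are electronic, in the gas phase; a reaction energy is the difference between the reactant and the product, each at its lowest located minimum; the two levels differ in how the energy is computed, not in the structures: the geometries are those of B3LYP-D3(BJ)/def2-SVP. From B3LYP-D3(BJ)/def2-SVP to ωB97M-V/def2-TZVP this step's reaction energy goes from -16.5 kcal/mol to -13.4 kcal/mol; that is a shift of +3.1 kcal/mol. Among the 91 steps counted for this class, the shift has a median of +3.3 kcal/mol, eight of ten from +1.3 kcal/mol to +4.1 kcal/mol; this step, one of those counted, lies inside that span. For a further step in this class, the class's rule gives that step's reaction energy at ωB97M-V/def2-TZVP as the one at B3LYP-D3(BJ)/def2-SVP plus 3.3 kcal/mol, allowing 2.0 kcal/mol, as far as that span reaches from the median; what the margin covers is the shift's spread among the counted steps, not the error of either level; a margin of more than half the median (2.0 kcal/mol on 3.3 kcal/mol) leaves the sign of the shift settled in eight cases of ten and its size open between +1.3 kcal/mol and +4.1 kcal/mol: what carries over is which way, not how far. Worked on this step, -16.5 kcal/mol plus 3.3 kcal/mol makes -13.2 kcal/mol, where ωB97M-V/def2-TZVP gives -13.4 kcal/mol; the two values lie 0.2 kcal/mol apart, inside the margin; the rule aside, 3.1 kcal/mol separates the value at B3LYP-D3(BJ)/def2-SVP from the value at ωB97M-V/def2-TZVP.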